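`CC(C)[C:2](=O)[O:1]/[CH:5]=[CH:3]\[CH:4]=[N:7]\C>>CC(C)[C:2](=O)[N:7](C)/[CH:4]=[CH:3]\[CH:5]=[O:1]`

`C[Si](C)(C)C[C:2](=O)[O:1]/[CH:5]=[CH:3]\[CH:4]=[N:7]\C>>C[Si](C)(C)C[C:2](=O)[N:7](C)/[CH:4]=[CH:3]\[CH:5]=[O:1]`

The two reactions shown share their class: either one, taken from left to right as drawn, is a 1,5-shift of an acyl group from oxygen to nitrogen.

The two structures differ at one place: the group on C2, an isopropyl group in the isopropyl member and a (trimethylsilyl)methyl group in the (trimethylsilyl)methyl member. On the left-hand side of each reaction stands an open chain with an ester at one end and an imine at the other: C2 carries a carbonyl oxygen and is bonded to O1, O1 is bonded to C5, and the chain runs on through C3 and C4 to N7, which bears a methyl group. On the right-hand side stands an open chain with an amide at one end and an aldehyde at the other. The right-hand side has the bond N7-C2, which the left-hand side lacks, and O1-C2 is lost. Along the chain, C5-O1 rises to a double bond, as does C4-C3; N7-C4 drops to a single bond, as does C3-C5. The changed group sits directly on C2 on each side, and C2 is an atom whose bonds change. In the isopropyl member the atom attached to C2 is the central carbon of the isopropyl group; in the (trimethylsilyl)methyl member it is a methylene carbon, with the silicon one atom further off.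

The four numbers rest on the structures optimised in the gas phase; lower means more negative or less positive, and a lower member is named only where the two differ by more than 1.0 kcal/mol; both reaction energies are defined alike: the difference between the reactant and the product, each at its lowest located minimum, with the left-hand side subtracted; only the medium changes; the reaction energies stay electronic and at B3LYP-D3(BJ)/def2-SVP.

In the gas phase the reaction energy of the isopropyl member is -7.4 kcal/mol and that of the (trimethylsilyl)methyl member -6.1 kcal/mol, so that the isopropyl member lies 1.3 kcal/mol lower.

Taken in a conductor-like polarizable continuum model of acetonitrile, the reaction energy is -9.0 kcal/mol in the isopropyl member's case and -9.7 kcal/mol in the (trimethylsilyl)methyl member's, 0.7 kcal/mol from each other: no lower member is named.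

The difference, the (trimethylsilyl)methyl member's reaction energy less the isopropyl member's, is itself a reaction energy: that of a formal exchange, the (trimethylsilyl)methyl member's reaction run forwards and the isopropyl member's run backwards.

Between the gas phase and the conductor-like model of acetonitrile the shifts in reaction energy are -1.6 kcal/mol for the isopropyl member, -3.6 kcal/mol for the (trimethylsilyl)methyl member: the difference goes from +1.3 kcal/mol to -0.7 kcal/mol, a change of 2.0 kcal/mol.

From 148 reactions of this class 169 pairs were formed and counted: signs aside, the median is 2.0 kcal/mol for a reaction energy's shift and 1.1 kcal/mol for a difference's change, and 2.2 kcal/mol bounds the change in eight pairs out of ten; for the 108 pairs that can be ranked in the gas phase, the ranking in the conductor-like model of acetonitrile is the same in 82, reversed in 2 and too close to call in 24; this pair is one of the pairs counted for the class.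

For a pair of the class that was not counted, carry the difference in the gas phase over unchanged; eight times out of ten the difference in the conductor-like model of acetonitrile lies within 2.2 kcal/mol of that; the ranking is kept in 82 of 108 ranked pairs; single reaction energies are shifted more, but less than twice as much: 2.0 kcal/mol against 1.1 kcal/mol in the median; agreement between the two settings is counted; the accuracy of the continuum model is a separate matter.

Held against that rule, this pair's difference changes by 2.0 kcal/mol, within the rule's 2.2 kcal/mol; and a ranking is possible in the gas phase (the isopropyl member lower) but not in the conductor-like model of acetonitrile.

How often such an estimate holds was counted on some computed cases of the class; for further cases it may hold less often.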